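`COC(=O)[C:4]1=[C:8](C(F)(F)F)[O:7][C:9](=[O:5])[C:2]1=[O:6]>>COC(=O)[C:4]([C:8](C(F)(F)F)=[O:7])=[C:2]=[O:6].[C-:9]#[O+:5]`

`CC[C:4]1=[C:8](C(F)(F)F)[O:7][C:9](=[O:5])[C:2]1=[O:6]>>CC[C:4]([C:8](C(F)(F)F)=[O:7])=[C:2]=[O:6].[C-:9]#[O+:5]`

The two reactions shown share their class: either one, taken from left to right as drawn, is a loss of carbon monoxide from a furan-2,3-dione to an alpha-oxoketene.

Single change between the two structures: the methoxycarbonyl member, drawn first, has a methoxycarbonyl group on C4, and the ethyl member has an ethyl group there. The atom labels are the same in both members.

Left-hand side: one molecule with a five-membered ring. Ring atoms in order: C2, C4, C8, O7, C9, closing back on C2. C4-C8 is the double bond of the ring, C2 carries O6 as a carbonyl oxygen, and C9 carries O5 the same way.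

Right-hand side: two molecules, neither with a ring. One is the ketene, with C2 doubly bonded to both C4 and O6, and with C8 a ketone carbon attached to C4. The other is carbon monoxide, made up of C9 and O5.

Gone on the right: O7-C9 and C9-C2, the two bonds that break. No pair of atoms is newly joined. Among pairs bonded on both sides, C2-C4 rises to a double bond, O7-C8 rises to a double bond, and C4-C8 drops to a single bond. C9-O5, double on the left, is triple on the right.

The varied group is on C4 on both sides, directly on an atom whose bonds C2-C4 and C4-C8 change. Neither broken bond touches C4: C2, an end of C9-C2, is next to it, and O7-C9 is further off.

The same structures, optimised at B3LYP-D3(BJ)/def2-SVP, are used for both kinds of energy, and the harmonic frequencies come from that level; two reaction energies within 1.0 kcal/mol of each other are too close to call; otherwise the more negative one is named as the lower; right-hand side less left-hand side, taken between the separate, relaxed molecules of the two sides: that is either member's reaction energy; only the kind of energy changes; level and medium stay B3LYP-D3(BJ)/def2-SVP and the gas phase; in the free energies the temperature is 298.15 K and each molecule is an ideal gas at 1 atm; both reactions split one molecule into two; the entropy gained with the new free motion enters only the free energy, with a minus sign.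

In electronic energy the methoxycarbonyl member shows a reaction energy of 13.5 kcal/mol, the ethyl member one of 18.4 kcal/mol; the two differ by 4.9 kcal/mol, with the methoxycarbonyl member the lower.

The reaction energies in free energy are -1.0 kcal/mol (the methoxycarbonyl member) and 2.7 kcal/mol (the ethyl member); the methoxycarbonyl member's reaction energy is the lower of the two, by 3.7 kcal/mol.

The difference, the ethyl member's reaction energy less the methoxycarbonyl member's, is itself a reaction energy: that of a formal exchange, the ethyl member's reaction run forwards and the methoxycarbonyl member's run backwards.

From electronic energy to free energy, -14.5 kcal/mol is the shift of the methoxycarbonyl member's reaction energy and -15.7 kcal/mol that of the ethyl member's; that takes the difference from +4.9 kcal/mol to +3.7 kcal/mol: a change of 1.2 kcal/mol.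

The count for this class covers 341 pairs built from 235 reactions: by size, reaction energies shift by 15.7 kcal/mol in the median and differences change by 0.3 kcal/mol; eight in ten differences change by no more than 0.6 kcal/mol; for the 196 pairs that can be ranked in electronic energy, the ranking in free energy is the same in 188, reversed in none and too close to call in 8; this pair is part of that count.

For a pair of the class that was not counted, estimate the difference in free energy by the one in electronic energy; eight times out of ten the two lie within 0.6 kcal/mol; the lower member stays the lower in 188 of 196 pairs that can be ranked; for a single reaction energy the median shift is 15.7 kcal/mol, two times the difference's 0.3 kcal/mol or more; what is measured is the change of the kind of energy, not the error of the harmonic treatment.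

This pair: a change of 1.2 kcal/mol in the difference, outside the 0.6 kcal/mol that covers eight pairs in ten; the ranking is the same both times: the methoxycarbonyl member lies lower in electronic energy and in free energy.

How often such an estimate holds was counted on some computed cases of the class; for further cases it may hold less often.

With the geometries unchanged, a better level, ωB97M-V/def2-TZVP, gives electronic reaction energies of +6.1 kcal/mol for the methoxycarbonyl member and +11.7 kcal/mol for the ethyl member. In free energy that makes -4.0 kcal/mol for the ethyl member, which is downhill, not uphill.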